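The step is drawn as `O=[C:8]([CH:9]=[N+:2]=[N-:6])[CH2:4]CF>>[N:6]#[N:2].O=[C:8]=[CH:9][CH2:4]CF`. The carbonyl carbon C8 carries the oxygen and has two carbon neighbours: C9, which bears one hydrogen and the diazo group, and C4, a methylene carbon that bears a fluoromethyl group. The step drawn here, read from left to right, is a Wolff rearrangement. The left side is one molecule, an open-chain diazo ketone. The right side is two molecules: dinitrogen, made of N2 and N6, and a ketene in which C8 is doubly bonded to both the oxygen and C9. C9-N2 breaks, and the two diazo nitrogens leave as dinitrogen. C4-C8 breaks and C4-C9 forms, so the methylene carbon C4 passes from C8 to C9 with its fluoromethyl group. C8-C9 rises to a double bond. N2-N6 is drawn double in the diazo group and triple in dinitrogen. One set of geometries, optimised at B3LYP-D3(BJ)/def2-SVP, serves both levels; each reaction energy is taken between the separate, relaxed molecules of the two sides; all energies are electronic energies in the gas phase. This step's reaction energy is -21.6 kcal/mol at B3LYP-D3(BJ)/def2-SVP and -27.9 kcal/mol at B3LYP-D3(BJ)/def2-TZVP: a shift of -6.3 kcal/mol. Among the 110 steps counted for this class, the median shift is -5.9 kcal/mol and eight of ten fall between -6.4 kcal/mol and -5.3 kcal/mol; among those counted, this step lies inside that span. On a further step of the class, its reaction energy at B3LYP-D3(BJ)/def2-SVP less 5.9 kcal/mol stands for the one at B3LYP-D3(BJ)/def2-TZVP, allowing 0.6 kcal/mol, that span's farthest reach from its median; the margin tells how well the one level can stand in for the other in this class, not how accurate either is. This step by the rule: -21.6 kcal/mol less 5.9 kcal/mol comes to -27.5 kcal/mol; the calculation at B3LYP-D3(BJ)/def2-TZVP has -27.9 kcal/mol, a gap of 0.4 kcal/mol, inside the margin.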